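`O=[C:3]=[C:5](F)F.CC[C:4]#[C:8]C(C)=O`

Note to self on this step: two bonds to make, C5-C4 and C3-C8, in `O=[C:3]=[C:5](F)F.CC[C:4]#[C:8]C(C)=O>>CC[C:4]1=[C:8](C(C)=O)[C:3](=O)[C:5]1(F)F`. No bond is drawn as breaking outright. C5-C3, drawn double in the ketene, drops to a single bond. C8-C4 is drawn triple on the left and double on the right. Reading the atoms off the drawing: C3 carries the oxygen, C5 carries both fluorines, C4 carries the ethyl group and C8 carries the acetyl group. The product ring has four atoms: C3, C5, C4 and C8.

The step drawn here, read from left to right, is a [2+2] cycloaddition of a ketene with an alkyne to a cyclobutenone.

The saddle point and the minima on both sides were optimised at B3LYP-D3(BJ)/def2-SVP, and every other level in these notes is a single point on those geometries. Open questions: how high is the saddle point at the geometry's own level, what does the choice of starting point do to that number, and what does each further level give for this saddle point and for the reaction energy?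

The setting, unless another is named: electronic energy, B3LYP-D3(BJ)/def2-SVP, the gas phase, with a barrier measured from the separated molecules.

Start with the saddle point, where the calculation has a barrier of 0.4 kcal/mol at B3LYP-D3(BJ)/def2-SVP in the gas phase, in electronic energy, above the separated molecules. For the whole step, from the two reactants to the ring, it arrives at a reaction energy of -76.1 kcal/mol at B3LYP-D3(BJ)/def2-SVP in the gas phase, in electronic energy, between the separate, relaxed molecules of the two sides.

Now the second place to count from, and the climb to the saddle point read from it comes to a barrier of 6.2 kcal/mol at B3LYP-D3(BJ)/def2-SVP in the gas phase, in electronic energy, above the complex of the two partners. Counted from the complex of the two partners the barrier in electronic energy at B3LYP-D3(BJ)/def2-SVP in the gas phase is 5.8 kcal/mol higher than counted from the separated molecules. One caution: in a basis of this size each partner borrows the other's basis functions once the two are close, which lowers the complex and the transition state by a few kcal/mol against the separated molecules (basis-set superposition).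

On to the other levels, one at a time. The move to B3LYP-D3(BJ)/def2-TZVP changes the basis set alone, so what does this single point say? The saddle point comes out with a barrier of 2.9 kcal/mol at B3LYP-D3(BJ)/def2-TZVP//B3LYP-D3(BJ)/def2-SVP in the gas phase, in electronic energy, above the separated molecules. The whole step comes out with a reaction energy of -68.9 kcal/mol at B3LYP-D3(BJ)/def2-TZVP//B3LYP-D3(BJ)/def2-SVP in the gas phase, in electronic energy, between the separate, relaxed molecules of the two sides. From B3LYP-D3(BJ)/def2-SVP to B3LYP-D3(BJ)/def2-TZVP//B3LYP-D3(BJ)/def2-SVP the barrier, counted from the separated molecules, rises by 2.5 kcal/mol; both barriers are in electronic energy in the gas phase.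

Next, keep that basis set and change the functional: M06-2X/def2-TZVP, once more as a single point on the geometries from the start. What does this level give for the same two quantities? For the saddle point the calculation has a barrier of 4.5 kcal/mol at M06-2X/def2-TZVP//B3LYP-D3(BJ)/def2-SVP in the gas phase, in electronic energy, above the separated molecules. For the whole step it has a reaction energy of -71.2 kcal/mol at M06-2X/def2-TZVP//B3LYP-D3(BJ)/def2-SVP in the gas phase, in electronic energy, between the separate, relaxed molecules of the two sides. From B3LYP-D3(BJ)/def2-SVP to M06-2X/def2-TZVP//B3LYP-D3(BJ)/def2-SVP the barrier, counted from the separated molecules, rises by 4.1 kcal/mol; both barriers are in electronic energy in the gas phase.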